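`[N-:2]=[N+:7]=[O:9].COc1ccc([C:8]#[CH:3])cc1`

Let us look at the board: C8 carries the para-methoxyphenyl group, C3 carries a lone hydrogen, and N7 stands between N2 and O9, which carry no substituent at all: `[N-:2]=[N+:7]=[O:9].COc1ccc([C:8]#[CH:3])cc1>>COc1ccc(-[c:8]2[n:2][n:7][o:9][cH:3]2)cc1`. The step drawn here, read from left to right, is a 1,3-dipolar cycloaddition of nitrous oxide to an alkyne. We see two bonds form, O9-C3 and N2-C8, and we count five atoms in the product ring.

What would we make of this from the structures alone? The forecaster reasoned that this dipole would be a sluggish partner. It thought the oxygen end poorly nucleophilic and the molecule very stable. The forecaster reasoned that the para-methoxyphenyl group would make the alkyne a better electron donor, and that the dipole would stay a reluctant partner all the same. The forecaster expected a clearly exothermic step, since an unsaturated ring would arise from a triple bond. It reasoned that the weak nitrogen-oxygen ring bond and the lost bonding within the dipole would temper this.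

Now we want numbers, and we begin by fixing our convention: energies are given in electronic energy at ωB97M-V/def2-TZVP//B3LYP-D3(BJ)/def2-SVP in the gas phase and a barrier is counted from the separated molecules, unless something else is named. The calculation gives the climb as a 29.7 kcal/mol barrier in electronic energy above the separated molecules at ωB97M-V/def2-TZVP//B3LYP-D3(BJ)/def2-SVP in the gas phase. The blind forecast of 27.0 kcal/mol for the barrier in electronic energy above the separated molecules at ωB97M-V/def2-TZVP//B3LYP-D3(BJ)/def2-SVP in the gas phase proved 2.7 kcal/mol too low.

Let us walk through the kinds of energy, one at a time. Zero-point energy is the vibrational energy that a molecule keeps even in its lowest vibrational state. With that term we write a 30.4 kcal/mol barrier in electronic energy with zero-point energy above the separated molecules at ωB97M-V/def2-TZVP//B3LYP-D3(BJ)/def2-SVP in the gas phase. At B3LYP-D3(BJ)/def2-SVP in the gas phase, electronic energy with zero-point energy in place of electronic energy moves the barrier, counted from the separated molecules, by 0.7 kcal/mol: the two values count as about the same. Enthalpy comes next, and we note a 29.8 kcal/mol barrier in enthalpy above the separated molecules at ωB97M-V/def2-TZVP//B3LYP-D3(BJ)/def2-SVP in the gas phase. Moving on to free energy, we have a 40.4 kcal/mol barrier in free energy (harmonic, 1 atm) above the separated molecules at ωB97M-V/def2-TZVP//B3LYP-D3(BJ)/def2-SVP in the gas phase. At B3LYP-D3(BJ)/def2-SVP in the gas phase, free energy (harmonic, 1 atm) in place of electronic energy raises the barrier, counted from the separated molecules, by 10.7 kcal/mol. Our treatment of the low modes then brings us to a 41.2 kcal/mol barrier in free energy (low modes after Grimme, 1 atm) above the separated molecules at ωB97M-V/def2-TZVP//B3LYP-D3(BJ)/def2-SVP in the gas phase. The standard state is our final entry in this column, where we put down a 38.5 kcal/mol barrier in free energy (harmonic, 1 M) above the separated molecules at ωB97M-V/def2-TZVP//B3LYP-D3(BJ)/def2-SVP in the gas phase and a 39.3 kcal/mol barrier in free energy (low modes after Grimme, 1 M) above the separated molecules at ωB97M-V/def2-TZVP//B3LYP-D3(BJ)/def2-SVP in the gas phase.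

Now we ask where the count starts. The two partners also form a complex at the reactant end of the path, and that minimum is a starting point of its own. From it the climb comes out as a 32.3 kcal/mol barrier in electronic energy above the complex of the two partners at ωB97M-V/def2-TZVP//B3LYP-D3(BJ)/def2-SVP in the gas phase. Counted from the complex of the two partners the barrier in electronic energy at B3LYP-D3(BJ)/def2-SVP in the gas phase is 4.0 kcal/mol higher than counted from the separated molecules. One caution: in a basis of this size each partner borrows the other's basis functions once the two are close, which lowers the complex and the transition state by a few kcal/mol against the separated molecules (basis-set superposition).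

Where does the step lead? The path ends at a reaction energy of -42.2 kcal/mol in electronic energy between the minima at the two ends of the path at ωB97M-V/def2-TZVP//B3LYP-D3(BJ)/def2-SVP in the gas phase. Beside it stands a reaction energy of -40.6 kcal/mol in electronic energy between the minima at the two ends of the path at B3LYP-D3(BJ)/def2-SVP in the gas phase. We also note a reaction energy of -44.8 kcal/mol in electronic energy between the separate, relaxed molecules of the two sides at ωB97M-V/def2-TZVP//B3LYP-D3(BJ)/def2-SVP in the gas phase. The blind forecast of -33.0 kcal/mol for the reaction energy in electronic energy between the separate, relaxed molecules of the two sides at ωB97M-V/def2-TZVP//B3LYP-D3(BJ)/def2-SVP in the gas phase proved 11.8 kcal/mol too high.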